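Let us put the step on the board: `Fc1cccc([C:7]#[N+:4][O-:3])c1.COC[C:9]#[CH:1]>>COC[c:9]1[c:7](-c2cccc(F)c2)[n:4][o:3][cH:1]1`. We have two bonds to make, C7-C9 and O3-C1. On the left, C7-N4 and C9-C1 are drawn as triple bonds, and N4-O3 joins the nitrogen to the oxygen. On the right, all three stand in the new five-membered ring, whose atoms are C1, C9, C7, N4 and O3. Nothing comes apart, then: every pair of atoms joined on the left is still joined on the right. What has to give way is bond order inside those links. The fluorophenyl ring stays on C7, the methoxymethyl group stays on C9, and C1 keeps its hydrogen. As drawn, from left to right, this step is a 1,3-dipolar cycloaddition of a nitrile oxide to an alkyne.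

At the transition state the reacting atoms form a ring of five atoms. How high does that saddle point lie? And what exactly do we mean by its height? We have one saddle point, but which kind of energy do we quote for it, and from which zero do we count?

Let us fix a convention: here the level is ωB97M-V/def2-TZVP//B3LYP-D3(BJ)/def2-SVP in the gas phase, energies are told in electronic energy and a barrier is measured from the separated molecules, save where something else is named. The calculation gives the saddle point a barrier that comes to 14.2 kcal/mol above the separated molecules, in electronic energy at ωB97M-V/def2-TZVP//B3LYP-D3(BJ)/def2-SVP in the gas phase.

Now we go through the kinds of energy, one term at a time. Zero-point energy is the vibrational energy that a molecule keeps even in its lowest quantum state. With that term in the count we arrive at a barrier that comes to 14.8 kcal/mol above the separated molecules, in electronic energy with zero-point energy at ωB97M-V/def2-TZVP//B3LYP-D3(BJ)/def2-SVP in the gas phase. Enthalpy comes next, and on the board we write a barrier that comes to 14.5 kcal/mol above the separated molecules, in enthalpy at ωB97M-V/def2-TZVP//B3LYP-D3(BJ)/def2-SVP in the gas phase. Free energy is the following entry, and for it we have a barrier that comes to 27.2 kcal/mol above the separated molecules, in free energy (harmonic, 1 atm) at ωB97M-V/def2-TZVP//B3LYP-D3(BJ)/def2-SVP in the gas phase. Then we change the treatment of the low modes, and the entry becomes a barrier that comes to 28.4 kcal/mol above the separated molecules, in free energy (low modes after Grimme, 1 atm) at ωB97M-V/def2-TZVP//B3LYP-D3(BJ)/def2-SVP in the gas phase. Changing the standard state as well, we write a barrier that comes to 26.5 kcal/mol above the separated molecules, in free energy (low modes after Grimme, 1 M) at ωB97M-V/def2-TZVP//B3LYP-D3(BJ)/def2-SVP in the gas phase. Its harmonic counterpart is a barrier that comes to 25.3 kcal/mol above the separated molecules, in free energy (harmonic, 1 M) at ωB97M-V/def2-TZVP//B3LYP-D3(BJ)/def2-SVP in the gas phase.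

So much for the kinds of energy; what about the zero? A second starting point lies at the reactant end of the path, the minimum that the two partners form as a complex. The calculation then has a barrier that comes to 20.8 kcal/mol above the complex of the two partners, in electronic energy at ωB97M-V/def2-TZVP//B3LYP-D3(BJ)/def2-SVP in the gas phase. Free energy from the same zero is a barrier that comes to 21.7 kcal/mol above the complex of the two partners, in free energy (low modes after Grimme, 1 atm) at ωB97M-V/def2-TZVP//B3LYP-D3(BJ)/def2-SVP in the gas phase.

How far apart do the two zeros lie? Counted from the complex of the two partners the barrier in electronic energy at B3LYP-D3(BJ)/def2-SVP in the gas phase is 8.9 kcal/mol higher than counted from the separated molecules. One caution: in a basis of this size each partner borrows the other's basis functions once the two are close, which lowers the complex and the transition state by a few kcal/mol against the separated molecules (basis-set superposition).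

And where does the step lead? The path ends with a reaction energy that comes to -79.1 kcal/mol between the minima at the two ends of the path, in electronic energy at ωB97M-V/def2-TZVP//B3LYP-D3(BJ)/def2-SVP in the gas phase. The step also has a reaction energy that comes to -74.6 kcal/mol between the minima at the two ends of the path, in electronic energy at B3LYP-D3(BJ)/def2-SVP in the gas phase.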